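Look at the two partners before anything else. On the ketene `O=[C:3]=[CH:4]Br`, C4 carries a bromine and a hydrogen, and C3 next to it carries only its oxygen and its double bond to C4. On the aldehyde `COC[CH:8]=[O:2]`, C8 carries a hydrogen and the methoxymethyl arm, and O2 is the carbonyl oxygen on C8. The product `COC[C@@H]1OC(=O)[C@@H]1Br` is a lactone with a four-membered ring of three carbons and one oxygen, with the bromine and the methoxymethyl arm on neighbouring ring carbons.

Reading the atoms across the arrow, the new bonds are C4-C8 and C3-O2. C4-C3 drops to a single bond, and C8-O2 drops to a single bond.

When I plan a reaction, the barrier is the number I ask for, yet one saddle point can be quoted as several numbers, all of them correct. So I want to know what stands behind each figure. How high is the saddle point above the two molecules kept apart? How high is it above the pair once they have settled into a complex? How far apart do those two starting points lie? And with the geometries left untouched, how far does the figure move from one method to the next?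

Start with the plain case. What follows is electronic energy at ωB97M-V/def2-TZVP on geometries from B3LYP-D3(BJ)/def2-SVP in the gas phase wherever nothing else is named, with each barrier counted from the separated molecules. For the ketene and the aldehyde going to the lactone, the calculation arrives at a barrier of 18.2 kcal/mol in electronic energy above the separated molecules at ωB97M-V/def2-TZVP//B3LYP-D3(BJ)/def2-SVP in the gas phase.

Now the second starting point of the count. The same saddle point carries a barrier of 22.9 kcal/mol in electronic energy above the complex of the two partners at ωB97M-V/def2-TZVP//B3LYP-D3(BJ)/def2-SVP in the gas phase. With the two zeros next to each other, counted from the complex of the two partners the barrier in electronic energy at B3LYP-D3(BJ)/def2-SVP in the gas phase is 6.1 kcal/mol higher than counted from the separated molecules. Keep basis-set superposition in mind: with a double-zeta basis, partners that sit close use each other's basis functions, so the complex and the saddle point both come out a few kcal/mol too low relative to the separated molecules.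

Now the other question. Keep every geometry as it is and change only the method used for the energy on those structures. What does each one give? In the calculation, the barrier in electronic energy above the separated molecules in the gas phase, always with the saddle point and the minima on both sides as optimised at B3LYP-D3(BJ)/def2-SVP, comes to 14.2 kcal/mol at B3LYP-D3(BJ)/def2-SVP, 17.0 kcal/mol at B3LYP-D3(BJ)/def2-TZVP, 15.6 kcal/mol at M06-2X/6-31G(d), 19.0 kcal/mol at M06-2X/def2-TZVP and 18.2 kcal/mol at ωB97M-V/def2-TZVP.

Each of the others can also be read against the method that produced the geometries. Taking them in turn, set against B3LYP-D3(BJ)/def2-SVP, M06-2X/6-31G(d)//B3LYP-D3(BJ)/def2-SVP raises the barrier, counted from the separated molecules, by 1.4 kcal/mol, both in electronic energy in the gas phase. Next, set against B3LYP-D3(BJ)/def2-SVP, B3LYP-D3(BJ)/def2-TZVP//B3LYP-D3(BJ)/def2-SVP raises the barrier, counted from the separated molecules, by 2.7 kcal/mol, both in electronic energy in the gas phase. And finally, set against B3LYP-D3(BJ)/def2-SVP, M06-2X/def2-TZVP//B3LYP-D3(BJ)/def2-SVP raises the barrier, counted from the separated molecules, by 4.7 kcal/mol, both in electronic energy in the gas phase.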